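`C[C:3]#[N+:6][CH2-:8].CC(=O)OC[C:9]#[C:7]C>>CC(=O)OC[C:9]1=[C:7](C)[CH2:8][N:6]=[C:3]1C`

`[CH:3]#[N+:6][CH2-:8].CC(=O)OC[C:9]#[C:7]C>>CC(=O)OC[C:9]1=[C:7](C)[CH2:8][N:6]=[CH:3]1`

Each of the two reactions drawn here, read from left to right, is a 1,3-dipolar cycloaddition of a nitrile ylide to an alkyne.

The single change between the two structures sits on C3: the methyl member has a methyl group on that carbon, the hydrogen member a hydrogen. In each member the nitrile ylide is a chain of three atoms, C3, N6 and C8: C3 is triple-bonded to N6, N6 carries the positive charge, and C8 is a methylene end carrying the negative charge. The partner in both members is one and the same alkyne, with its triple bond between C9 and C7. C7 bears a methyl group; C9 bears a methylene whose oxygen belongs to an acetate ester. Two bonds form, C3-C9 and C8-C7, and none breaks. C3 is thus one end of a new bond, so the changed group stands directly on a reacting atom. The triple bond between C9 and C7 is drawn double in the product, and the one between C3 and N6 likewise. Each product is a five-membered ring with one nitrogen and two double bonds. In that ring C9 keeps the ester arm, C7 keeps its methyl group, and C8 stays a methylene.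

Either member's barrier starts from the separated molecules; all barriers here are electronic energies in the gas phase; one set of geometries, from B3LYP-D3(BJ)/def2-SVP, serves both levels; gaps of 1.0 kcal/mol or less are left uncalled.

The barriers at B3LYP-D3(BJ)/def2-SVP are 5.4 kcal/mol for the methyl member and 6.9 kcal/mol for the hydrogen member: the two lie 1.5 kcal/mol apart, and the methyl member has the lower barrier.

The methyl member comes to a barrier of 7.0 kcal/mol at B3LYP-D3(BJ)/def2-TZVP, the hydrogen member to one of 8.2 kcal/mol: the methyl member has the lower barrier, by 1.2 kcal/mol.

From B3LYP-D3(BJ)/def2-SVP to B3LYP-D3(BJ)/def2-TZVP the methyl member's barrier moves by +1.6 kcal/mol and the hydrogen member's by +1.3 kcal/mol: the gap (the hydrogen member's barrier less the methyl member's) goes from +1.5 kcal/mol to +1.2 kcal/mol and so moves by 0.3 kcal/mol.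

Across 164 counted pairs of 191 reactions in this class, the same change of level moves a barrier by 1.6 kcal/mol in the median and a pair's gap by 0.2 kcal/mol, sizes without sign; eight of ten gaps move by 0.6 kcal/mol or less; among the 113 pairs with a called gap at B3LYP-D3(BJ)/def2-SVP the order is the same at B3LYP-D3(BJ)/def2-TZVP for 101, the other way round for none and too close to call for 12; this pair is among those counted.

If a further pair of this class is in question, the gap at B3LYP-D3(BJ)/def2-SVP carries over to B3LYP-D3(BJ)/def2-TZVP as it is, within 0.6 kcal/mol in eight cases of ten; the barriers themselves move at least twice as far: 1.6 kcal/mol in the median against 0.2 kcal/mol; these numbers leave aside how near either level comes to the truth.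

Worked on this pair: a move of 0.3 kcal/mol, within the allowance of 0.6 kcal/mol; the order of the two holds, with the methyl member the lower at B3LYP-D3(BJ)/def2-SVP as at B3LYP-D3(BJ)/def2-TZVP.

How often such an estimate holds was counted on some computed cases of the class; for further cases it may hold less often.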